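`C=C[N:8]=[N+:1]=[N-:7].c1cncc(C[C:9]#[CH:6])c1>>C=C[n:8]1[n:1][n:7][c:9](Cc2cccnc2)[cH:6]1`

`C[N:8]=[N+:1]=[N-:7].c1cncc(C[C:9]#[CH:6])c1>>C[n:8]1[n:1][n:7][c:9](Cc2cccnc2)[cH:6]1`

One class holds both reactions shown: taken from left to right as drawn, either one is a 1,3-dipolar cycloaddition of an azide to an alkyne.

Same in both reactions: the alkyne, a pyridine ring carrying a methylene, with C9 of the triple bond attached to that methylene and C6 as the terminal carbon bearing hydrogen. Also the same: the azide chain N8, N1, N7, with a formal plus on N1 and a formal minus on N7. The left-hand side of each reaction is these two separate molecules, azide and alkyne. The right-hand side is one molecule with a five-membered triazole ring, running N8, N1, N7, C9, C6 and back to N8. It has two bonds that the left-hand side lacks: N8-C6 and N7-C9. As drawn, no bond breaks. C6-C9, a triple bond on the left, is a ring bond on the right, and the formal charges on N1 and N7 are gone. The one change of group: the vinyl member has a vinyl group on N8, the methyl member a methyl group. On the left-hand side this group sits on the end nitrogen of the azide, on the right-hand side on ring nitrogen N8. On both sides it is bonded directly to N8, one of the atoms that takes a new bond.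

Both reaction energies are defined alike: the difference between the separate, relaxed molecules of the two sides, with the left-hand side subtracted; the level B3LYP-D3(BJ)/def2-SVP and electronic energy are common to the four reaction energies; the four numbers rest on the structures optimised in the gas phase; which member has the lower, that is the more negative, reaction energy is said only for differences above 1.0 kcal/mol.

The vinyl member has a reaction energy of -73.4 kcal/mol in the gas phase, the methyl member one of -76.6 kcal/mol: the methyl member is lower in reaction energy by 3.2 kcal/mol.

For the reaction energy in a conductor-like polarizable continuum model of toluene the calculation returns -74.1 kcal/mol for the vinyl member and -77.3 kcal/mol for the methyl member: the methyl member is lower in reaction energy by 3.2 kcal/mol.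

The difference, the methyl member's reaction energy less the vinyl member's, is itself a reaction energy: that of a formal exchange, the methyl member's reaction run forwards and the vinyl member's run backwards.

The vinyl member's reaction energy shifts by -0.7 kcal/mol between the gas phase and the conductor-like model of toluene; the methyl member's shifts by -0.7 kcal/mol: the difference stays at -3.2 kcal/mol, the same to the tenth.

In this class, where 420 pairs of 327 reactions are counted, signs aside, the median is 0.6 kcal/mol for a reaction energy's shift and 0.2 kcal/mol for a difference's change, and 0.6 kcal/mol bounds the change in eight pairs out of ten; a lower member can be named in the gas phase in 264 pairs: in the conductor-like model of toluene the same member is lower in 237, the other in none, and the call is too close in 27; this pair is part of that count.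

In the case of one more pair from this class, the difference in the gas phase is kept as the estimate in the conductor-like model of toluene, with 0.6 kcal/mol either way covering eight cases out of ten; the ranking is kept in 237 of 264 ranked pairs; for a single reaction energy the median shift is 0.6 kcal/mol, two times the difference's 0.2 kcal/mol or more; the counts compare one setting with the other and give no verdict on the continuum model.

The rule holds exactly here: the difference is the same to the tenth at both settings; and the methyl member keeps the lower reaction energy from the gas phase to the conductor-like model of toluene.

How often such an estimate holds was counted on some computed cases of the class; for further cases it may hold less often.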